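I start with what is drawn. The reactant is `[H]/N=[CH:2]/[NH:7][CH:6](C)[CH:5]=C`. N7 carries one hydrogen. On one side it is bonded to C2, the carbon of the imine group. On the other side it is bonded to C6. C6 bears a methyl group, a hydrogen and the vinyl group, whose inner carbon is C5.

Now the product, `[H]/N=[CH:2]/[N@@H+:7]([CH:5]=C)[CH-:6]C`. The vinyl group has moved. N7-C5 forms. C6-C5 breaks. The link between N7 and C6 stays, so N7, C5 and C6 make up a ring of three atoms at the transition state. N7 ends with four neighbours and a formal positive charge. C6 ends with a formal negative charge, next to the methyl group.

What would one expect from this alone? The forecaster reasoned that the negative charge on C6 would have nothing to take it up. It reasoned that the product should therefore lie high above the reactant, and that the transition state should look like the product. The forecaster thought the lone pair on N7 was available, so it expected the contact to C5 to be made before the carbon-carbon bond gives way. The forecaster argued that the separation of charge was the whole cost, so it expected no intermediate. A barrier of large size was expected, with a definite value attached.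

I fix my conventions next. For the energies, the level is B3LYP-D3(BJ)/def2-SVP in the gas phase and the energies are given in electronic energy, unless something else is named; a barrier is counted from the minimum at the reactant end of the path. For the bonds, by bond order is meant the Wiberg bond order in the IAO basis.

I step onto the path at the reactant end and look at the distance from nitrogen to the vinyl carbon. The calculation gives a clear snapshot: 3% into the stretch of the path in which the bonds change, the electronic energy at B3LYP-D3(BJ)/def2-SVP in the gas phase stands at 38.4 kcal/mol above the minimum at the reactant end of the path; N7-C5 is 1.93 Å long (bond order 0.14), C6-C5 is 1.51 Å long (0.99).

Next question: where is the top? In the calculation the transition state lies at 46% of the stretch of the path in which the bonds change. I look at both bonds of the small ring there. 46% into the stretch of the path in which the bonds change, the electronic energy at B3LYP-D3(BJ)/def2-SVP in the gas phase stands at 91.5 kcal/mol above the minimum at the reactant end of the path; N7-C5 is 1.49 Å long (bond order 0.84), C6-C5 is 1.89 Å long (0.47). As the calculation has it, N7-C5 is further along than C6-C5 at the transition state.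

How high is that, stated as a barrier? The calculation gives a 91.5 kcal/mol barrier in electronic energy above the minimum at the reactant end of the path at B3LYP-D3(BJ)/def2-SVP in the gas phase. Right beside it, the calculation also gives a 90.8 kcal/mol barrier in electronic energy above the minimum at the reactant end of the path at ωB97M-V/def2-TZVP//B3LYP-D3(BJ)/def2-SVP in the gas phase. On the height: the blind forecast of 65.0 kcal/mol for the barrier in electronic energy above the minimum at the reactant end of the path at B3LYP-D3(BJ)/def2-SVP in the gas phase came out 26.5 kcal/mol too low.

Now the sequence. I want the midpoint of each bond change. By the calculation, N7-C5 is half changed at 24% of the stretch of the path in which the bonds change, and C6-C5 is half changed at 44% of that stretch. On the sequence: the blind forecast that N7-C5 would change before C6-C5 along the path holds: along the path N7-C5 changes before C6-C5.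

On the position of the top: the forecast that the transition state would be late holds: judged by how far the bond changes have come, the transition state is late.

I go on to the product end. What to look at now is the gap between C6 and C5, and what energy remains in the ylide. The calculation gives this state of the molecule: 99% into the stretch of the path in which the bonds change, the electronic energy at B3LYP-D3(BJ)/def2-SVP in the gas phase stands at 82.7 kcal/mol above the minimum at the reactant end of the path; N7-C5 is 1.47 Å long (bond order 0.94), C6-C5 is 2.38 Å long (0.09).

One question is left: does the path pause anywhere between the ends? On the shape of the path: the blind forecast that the path would run in one stage holds: the path runs in one stage.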